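Two bonds have to be made in `[CH:4]#[N+:1][CH2-:8].CC(=O)[C:2]1=[CH:9]C(=O)C=CC1=O>>CC(=O)[C@:2]12C(=O)C=CC(=O)[C@H:9]1[CH2:8][N:1]=[CH:4]2`, C4-C2 and C8-C9, and none has to be broken outright. As drawn, from left to right, this step is a 1,3-dipolar cycloaddition of a nitrile ylide to an alkene. The ylide is a chain of three atoms, two carbons and one nitrogen. At one end stands C4, which carries one hydrogen and is joined to N1 by a triple bond; N1 bears the formal positive charge. At the other end stands C8, a methylene carbon that bears the formal negative charge and is joined to N1 by a single bond. The alkene partner is a quinone: a six-membered carbon ring with two ring carbonyl groups opposite each other and two carbon-carbon double bonds. One of these double bonds reacts, C2-C9, and its two carbons differ as drawn. C2 carries an acetyl group and is joined to a ring carbonyl carbon, so it holds no hydrogen. C9 carries one hydrogen and is joined to the other ring carbonyl carbon. In the product, C2-C9 drops to a single bond, and N1 and C4 are joined by a double bond. The new ring has five members, C2, C9, C8, N1 and C4, and it shares C2 and C9 with the six-membered ring, which keeps its two carbonyl groups and its other carbon-carbon double bond. C2 is now a quaternary carbon that still bears the acetyl group, and C9 keeps its hydrogen and has C8 as a new neighbour. Geometries from B3LYP-D3(BJ)/def2-SVP; on them electronic energies in the gas phase, barriers from the complex of the two partners. The barriers here count from the complex to which the two molecules first bind: at B3LYP-D3(BJ)/def2-SVP it lies 11.6 kcal/mol below them, and from them the barrier would read -10.3 kcal/mol, a negative number. One caution: in a basis of this size each partner borrows the other's basis functions once the two are close, which lowers the complex and the transition state by a few kcal/mol against the separated molecules (basis-set superposition). +0.4 kcal/mol: by so much this step's barrier moves from B3LYP-D3(BJ)/def2-SVP, 1.3 kcal/mol, to ωB97M-V/def2-TZVP, 1.7 kcal/mol. In its class, 193 steps computed alike, the same change comes to +1.3 kcal/mol in the median and to between +0.5 kcal/mol and +1.9 kcal/mol in eight of ten: this step lies under the lower end of that span. For a next step of this class computed alike: add the class's median to the barrier at B3LYP-D3(BJ)/def2-SVP and allow for 0.8 kcal/mol: in eight of ten or more of these steps the sum lay that near the barrier at ωB97M-V/def2-TZVP. For this step the sum did not come within the allowance: 2.6 kcal/mol, 0.9 kcal/mol from its barrier at ωB97M-V/def2-TZVP; without the median added the miss is 0.4 kcal/mol; this step is one of the 193 steps counted.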